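Which bonds change between which atoms in the step `O=[C:4]([CH:9]=[N+:2]=[N-:7])[CH2:5]CCc1ccccc1>>[N:7]#[N:2].O=[C:4]=[CH:9][CH2:5]CCc1ccccc1`, and how high is its barrier? The reactant `[N-:7]=[N+:2]=[CH:9][C:4](=O)[CH2:5]CCc1ccccc1` is one open-chain molecule, with a ketone group and a diazo group joined at its reacting end. C4 is the carbonyl carbon: it bears the oxygen, and its two further bonds run to C9 and C5. C9 is the carbon of the diazo group: it bears one hydrogen, is joined to C4 by a single bond as drawn, and is joined to N2 by a double bond as drawn. N2 carries the formal positive charge, and N7, at the end of the group, carries the formal negative charge. C5 is a methylene carbon, the start of a chain of three methylene groups that ends on a phenyl ring. The step drawn here, read from left to right, is a Wolff rearrangement.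

The right side of the reaction holds two molecules, `[N:7]#[N:2]` and `O=[C:4]=[CH:9][CH2:5]CCc1ccccc1`, and neither has a bond between nitrogen and carbon. C9-N2 breaks. N2-N7 rises to a triple bond, and the two formal charges are gone. On the carbon skeleton, C5-C4 breaks and C5-C9 forms in the same step. C4-C9 rises to a double bond. What is new in the carbon product is a ketene end: C4 bears only the oxygen and C9, and C9 bears its hydrogen and C5. The two further methylene groups and the phenyl ring carry no changed bond.

B3LYP-D3(BJ)/def2-SVP, gas phase, for energies, geometries and harmonic frequencies alike; in this class one molecule passes through the saddle point, and both barriers count from the reactant at its lowest located minimum. Vibrations keep half a quantum each even at absolute zero: the zero-point energy; its change on the way to the saddle point goes into the barrier. In electronic energy 43.6 kcal/mol, with zero-point energy 39.9 kcal/mol: this reaction's correction comes to -3.7 kcal/mol. Over 104 counted reactions of the class: a median of -3.6 kcal/mol, -3.9 kcal/mol to -3.3 kcal/mol for four in five. Among these reactions a correction of -3.6 kcal/mol brought the electronic barrier to the one with zero-point energy, within a margin of 0.3 kcal/mol, in at least four cases in five. Here: 40.0 kcal/mol with the median correction, 39.9 kcal/mol by the calculation: 0.1 kcal/mol apart, inside the margin. This step's electronic barrier is better taken from ωB97M-V/def2-TZVP, which on the same geometries gives 33.2 kcal/mol.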